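Notes to self on this cycloaddition. Start with what the drawings show. The three-atom partner is `Cl[C:6]#[N+:7][O-:5]`: C6 carries the chlorine and is triply bonded to N7, N7 bears the formal positive charge, and O5 at the end bears the negative one. The other partner is `CO[C:4]1=[CH:8]CCCC1=O`, a six-membered ring. Its C4 carries the methoxy group and sits next to the ketone carbon; C8 carries a hydrogen and continues into the methylene chain. The product is `CO[C@@:4]12C(=O)CCC[C@@H:8]1[O:5][N:7]=[C:6]2Cl`.

Bond bookkeeping from the drawings: C6-C4 forms and O5-C8 forms, so the chlorine-bearing carbon ends up on the methoxy-bearing carbon, and the oxygen ends up on C8. C6-N7 goes from triple to double as drawn, and C4-C8 drops to a single bond. At the saddle point the reacting atoms form a ring of five atoms. C4 and C8 both turn into stereocentres in the product.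

All structures were optimised at B3LYP-D3(BJ)/def2-SVP in the gas phase; every other level named below is a single point on those structures. Questions to keep open: how high is the barrier at the geometry's own level? What does each of the other levels give for it, and for the reaction energy?

Convention before any energy: unless something else is named, an energy here is an electronic energy at B3LYP-D3(BJ)/def2-SVP in the gas phase, and a barrier is counted from the separated molecules.

For the barriers, keeping the structures of the saddle point and of the minima on both sides as B3LYP-D3(BJ)/def2-SVP gave them, the barrier in electronic energy above the separated molecules in the gas phase is 4.8 kcal/mol at B3LYP-D3(BJ)/def2-SVP, 14.5 kcal/mol at B3LYP/def2-SVP, 8.6 kcal/mol at M06-2X/6-31G(d), 13.5 kcal/mol at M06-2X/def2-TZVP, 9.7 kcal/mol at ωB97M-V/def2-TZVP and 13.0 kcal/mol at ωB97X-D/def2-TZVP.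

Now the reaction energies, starting with the geometry's own level, where the computed value is a reaction energy of -44.4 kcal/mol in electronic energy between the separate, relaxed molecules of the two sides at B3LYP-D3(BJ)/def2-SVP in the gas phase. Next in the list is a reaction energy of -34.8 kcal/mol in electronic energy between the separate, relaxed molecules of the two sides at B3LYP/def2-SVP//B3LYP-D3(BJ)/def2-SVP in the gas phase. Then come a reaction energy of -56.3 kcal/mol in electronic energy between the separate, relaxed molecules of the two sides at M06-2X/6-31G(d)//B3LYP-D3(BJ)/def2-SVP in the gas phase and a reaction energy of -47.7 kcal/mol in electronic energy between the separate, relaxed molecules of the two sides at M06-2X/def2-TZVP//B3LYP-D3(BJ)/def2-SVP in the gas phase. The remaining two entries are a reaction energy of -52.8 kcal/mol in electronic energy between the separate, relaxed molecules of the two sides at ωB97M-V/def2-TZVP//B3LYP-D3(BJ)/def2-SVP in the gas phase and a reaction energy of -45.9 kcal/mol in electronic energy between the separate, relaxed molecules of the two sides at ωB97X-D/def2-TZVP//B3LYP-D3(BJ)/def2-SVP in the gas phase.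

Finally the shifts in the barrier, same order of levels. Set against B3LYP-D3(BJ)/def2-SVP, B3LYP/def2-SVP//B3LYP-D3(BJ)/def2-SVP raises the barrier, counted from the separated molecules, by 9.7 kcal/mol, both in electronic energy in the gas phase. Set against B3LYP-D3(BJ)/def2-SVP, M06-2X/6-31G(d)//B3LYP-D3(BJ)/def2-SVP raises the barrier, counted from the separated molecules, by 3.8 kcal/mol, both in electronic energy in the gas phase. Set against B3LYP-D3(BJ)/def2-SVP, M06-2X/def2-TZVP//B3LYP-D3(BJ)/def2-SVP raises the barrier, counted from the separated molecules, by 8.7 kcal/mol, both in electronic energy in the gas phase. Set against B3LYP-D3(BJ)/def2-SVP, ωB97M-V/def2-TZVP//B3LYP-D3(BJ)/def2-SVP raises the barrier, counted from the separated molecules, by 5.0 kcal/mol, both in electronic energy in the gas phase. Set against B3LYP-D3(BJ)/def2-SVP, ωB97X-D/def2-TZVP//B3LYP-D3(BJ)/def2-SVP raises the barrier, counted from the separated molecules, by 8.3 kcal/mol, both in electronic energy in the gas phase.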